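`O=[C:5]=[CH:7]Cl.CCOC[CH:3]=[O:6]`

The bonds to be made, C7-C3 and C5-O6, and the double bonds to be reduced to single bonds, C7-C5 and C3-O6, all lie in `O=[C:5]=[CH:7]Cl.CCOC[CH:3]=[O:6]>>CCOC[C@@H:3]1[C@H:7](Cl)[C:5](=O)[O:6]1`. The step drawn here, read from left to right, is a [2+2] cycloaddition of a ketene with a carbonyl compound to a beta-lactone. The ketene component is chloroketene, `O=[C:5]=[CH:7]Cl`. Its carbon C5 carries a terminal oxygen through one double bond and is joined to C7 through a second double bond, and C5 bears no hydrogen. Its carbon C7 bears one chlorine and one hydrogen. The carbonyl component is ethoxyacetaldehyde, `CCOC[CH:3]=[O:6]`, an aldehyde in which C3 is double-bonded to O6. The carbon C3 also bears one hydrogen and a methylene group, and that methylene group is linked through an ether oxygen to an ethyl group. Neither reactant contains a ring or a stereocentre. Each reactant contributes two adjacent atoms to the reaction: C5 and C7 from the ketene, C3 and O6 from the aldehyde. The chlorine-bearing carbon C7 is bonded to the aldehyde carbon C3 in the new bond C7-C3, and the ketene carbon C5 is bonded to the aldehyde oxygen O6 in the new bond C5-O6. Two bonds form, and C7-C5 and C3-O6 each drop to a single bond. The ether chain, the chlorine and the terminal oxygen on C5 take no part in these bond changes. What is new in the product, `CCOC[C@@H:3]1[C@H:7](Cl)[C:5](=O)[O:6]1`, is a four-membered ring of O6, C3, C7 and C5. In this ring C5 is the carbonyl carbon of a cyclic ester, C7 bears the chlorine and a hydrogen, and C3 bears the ethoxymethyl group and a hydrogen. Both C3 and C7 are stereocentres as drawn. Both barriers count from the separated molecules, at B3LYP-D3(BJ)/def2-SVP, with geometries and harmonic frequencies of that level, as ideal gases at 298.15 K and 1 atm each; in this class two molecules meet at the saddle point. A Gibbs free energy of activation adds to the electronic barrier the changes in zero-point energy, thermal enthalpy and, times minus the temperature, entropy. 12.1 kcal/mol in electronic energy, 28.1 kcal/mol in free energy: a correction of +16.0 kcal/mol. Two molecules become one unit at the saddle point, so free motion turns into vibration: the entropy term alone comes to +14.8 kcal/mol. Over 380 counted reactions of the class: a median of +14.2 kcal/mol, +13.6 kcal/mol to +15.1 kcal/mol for four in five; here it lies over that range. Adding 14.2 kcal/mol to the electronic barrier of each of these reactions gave the one in free energy to within 0.9 kcal/mol in at least four cases in five: the margin to keep. For this reaction the sum is 26.3 kcal/mol, the computed barrier 28.1 kcal/mol: a gap of 1.8 kcal/mol, outside the margin.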